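In `CC/[CH:3]=[CH:2]/[CH:9]=[CH2:5].C[C:6]([N+](=O)[O-])=[CH2:1]>>CC[C@H:3]1[CH:2]=[CH:9][CH2:5][C@:6](C)([N+](=O)[O-])[CH2:1]1`, the ethyl group sits on C3, C5 is a bare methylene end, C6 bears a methyl and a nitro group, and C1 is a methylene end bonded to C6. The inner carbons C2 and C9 carry hydrogen alone. As drawn, from left to right, this step is a Diels-Alder reaction. C5-C6 forms, C3-C1 forms, and the two close a ring. C2-C9 rises to a double bond, C5-C9 drops to a single bond, C2-C3 drops to a single bond and C6-C1 drops to a single bond. The reacting atoms form a ring of six at the transition state, and the path taken is exo with respect to the nitro group.

From the structures, one would expect the ethyl-bearing diene to be electron-rich and the nitro group to pull density from the C6-C1 double bond. The forecaster reasoned that such a pairing should make a good interaction and hold the barrier down. The forecaster argued that two sigma bonds gained for two pi bonds should make the step exothermic, and it expected a methyl and a nitro group on one ring carbon to take a little of that back.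

One convention covers what comes next: unless the sentence names something else, read every energy as electronic energy at ωB97M-V/def2-TZVP on geometries from B3LYP-D3(BJ)/def2-SVP in the gas phase and every barrier as measured from the separated molecules. At the saddle point the calculation finds a barrier of 17.3 kcal/mol in electronic energy above the separated molecules at ωB97M-V/def2-TZVP//B3LYP-D3(BJ)/def2-SVP in the gas phase. As to the height of this climb, the blind forecast of 16.0 kcal/mol for the barrier in electronic energy above the separated molecules at ωB97M-V/def2-TZVP//B3LYP-D3(BJ)/def2-SVP in the gas phase came out 1.3 kcal/mol too low, which counts as a hit.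

Zero-point energy is the first correction, and it brings a barrier of 19.2 kcal/mol in electronic energy with zero-point energy above the separated molecules at ωB97M-V/def2-TZVP//B3LYP-D3(BJ)/def2-SVP in the gas phase. Enthalpy comes next, with a barrier of 18.4 kcal/mol in enthalpy above the separated molecules at ωB97M-V/def2-TZVP//B3LYP-D3(BJ)/def2-SVP in the gas phase. Free energy is the next kind, and with harmonic vibrations the computed value is a barrier of 32.6 kcal/mol in free energy (harmonic, 1 atm) above the separated molecules at ωB97M-V/def2-TZVP//B3LYP-D3(BJ)/def2-SVP in the gas phase. The treatment of low modes comes after that and leads to a barrier of 33.1 kcal/mol in free energy (low modes after Grimme, 1 atm) above the separated molecules at ωB97M-V/def2-TZVP//B3LYP-D3(BJ)/def2-SVP in the gas phase. Both of these free energies refer to a fixed pressure. A standard state names the reference at which each molecule's free energy is counted, and for dissolved species that reference is a fixed molar concentration in place of a fixed pressure. On the molar standard state, the harmonic treatment yields a barrier of 30.7 kcal/mol in free energy (harmonic, 1 M) above the separated molecules at ωB97M-V/def2-TZVP//B3LYP-D3(BJ)/def2-SVP in the gas phase. The low-mode treatment on that standard state yields a barrier of 31.2 kcal/mol in free energy (low modes after Grimme, 1 M) above the separated molecules at ωB97M-V/def2-TZVP//B3LYP-D3(BJ)/def2-SVP in the gas phase. As a shift, at B3LYP-D3(BJ)/def2-SVP in the gas phase, free energy (low modes after Grimme, 1 M) in place of electronic energy raises the barrier, counted from the separated molecules, by 13.9 kcal/mol.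

The path ends in the ring `CC[C@H]1C=CC[C@](C)([N+](=O)[O-])C1`. The step closes with a -41.5 kcal/mol reaction energy in electronic energy between the minima at the two ends of the path at ωB97M-V/def2-TZVP//B3LYP-D3(BJ)/def2-SVP in the gas phase. The step also has a -37.4 kcal/mol reaction energy in electronic energy between the minima at the two ends of the path at B3LYP-D3(BJ)/def2-SVP in the gas phase. The step further shows a -48.5 kcal/mol reaction energy in electronic energy between the separate, relaxed molecules of the two sides at ωB97M-V/def2-TZVP//B3LYP-D3(BJ)/def2-SVP in the gas phase. The blind forecast of -36.0 kcal/mol for the reaction energy in electronic energy between the separate, relaxed molecules of the two sides at ωB97M-V/def2-TZVP//B3LYP-D3(BJ)/def2-SVP in the gas phase came out 12.5 kcal/mol too high.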